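`C[C@@:8]1(c2c(F)c(F)c(F)c(F)c2F)[CH:6]=[CH:9][O:1]1>>C/[C:8](c1c(F)c(F)c(F)c(F)c1F)=[CH:6]/[CH:9]=[O:1]`

`C[C@@:8]1(c2ccncc2)[CH:6]=[CH:9][O:1]1>>C/[C:8](c1ccncc1)=[CH:6]/[CH:9]=[O:1]`

The pair shown is made of two reactions of a single class: each time, from left to right as drawn, a four-electron ring opening of a 2H-oxete.

One group separates the two reactions: the pentafluorophenyl member carries a pentafluorophenyl ring on C8, and the 4-pyridyl member carries a 4-pyridyl ring there. On the left-hand side of each reaction stands a four-membered ring of one oxygen and three carbons. Its atoms run from O1 to C8, on to C6 and C9, and back to O1, with a carbon-carbon double bond between C6 and C9; C8 also bears a methyl group. On the right-hand side stands an open-chain aldehyde, in which C9 is the aldehyde carbon and O1 its oxygen. For both members, O1-C8 breaks and the ring is gone. O1-C9 rises to a double bond, C6-C8 rises to a double bond, and C9-C6 drops to a single bond. The varied group sits directly on C8, an atom whose bonds change, on both sides of each reaction. On the left, C8 is a ring atom; on the right, it is one end of a double bond. In the pentafluorophenyl member, five fluorine atoms stand on the group's remaining ring carbons, none of them on an atom whose bonds change. In the 4-pyridyl member, the group's ring nitrogen stands opposite the carbon attached to C8.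

A difference of 1.0 kcal/mol or less is too close to call; above that, the lower reaction energy is the more negative or less positive one; only the kind of energy changes; level and medium stay B3LYP-D3(BJ)/def2-SVP and the gas phase; the structures of reactants and products were optimised once, at B3LYP-D3(BJ)/def2-SVP, and their harmonic frequencies come from that level too; either member's reaction energy is a difference between the reactant and the product, each at its lowest located minimum: right-hand side less left-hand side; the zero-point-corrected energy of a molecule is its electronic energy together with what its harmonic vibrations hold at absolute zero.

The pentafluorophenyl member's reaction energy in electronic energy amounts to -29.2 kcal/mol, the 4-pyridyl member's to -27.7 kcal/mol; the pentafluorophenyl member's reaction energy is the lower of the two, by 1.5 kcal/mol.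

In the zero-point-corrected energy the reaction energy of the pentafluorophenyl member is -29.6 kcal/mol and that of the 4-pyridyl member -28.1 kcal/mol: a difference of 1.5 kcal/mol, and the pentafluorophenyl member lies lower.

Run the 4-pyridyl member's reaction forwards and the pentafluorophenyl member's backwards, on paper: the energy of that exchange is the 4-pyridyl member's reaction energy less the pentafluorophenyl member's.

The step from electronic energy to the zero-point-corrected energy changes the reaction energy of the pentafluorophenyl member by -0.4 kcal/mol and that of the 4-pyridyl member by -0.4 kcal/mol; the difference is +1.5 kcal/mol both times: unchanged to the tenth.

The count for this class covers 367 pairs built from 263 reactions: a pair's difference changes by a median of 0.1 kcal/mol, against 0.5 kcal/mol for a reaction energy alone, both as sizes; in eight pairs out of ten the change is 0.3 kcal/mol or less; for the 302 pairs that can be ranked in electronic energy, the ranking in the zero-point-corrected energy is the same in 297, reversed in none and too close to call in 5; this pair is one of the pairs counted for the class.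

Given a further pair from this class, no correction is applied: the difference in electronic energy is taken over in the zero-point-corrected energy, and eight times out of ten that misses by 0.3 kcal/mol or less; of the 302 ranked pairs the ranking survives in 297; single reaction energies are shifted at least twice as much, 0.5 kcal/mol against 0.1 kcal/mol in the median; the 0.3 kcal/mol reflects how the differences scatter, not how accurate the harmonic treatment is.

In this pair the difference is the same to the tenth at both settings, within the rule's 0.3 kcal/mol; the ranking is the same both times: the pentafluorophenyl member lies lower in electronic energy and in the zero-point-corrected energy.

How often such an estimate holds was counted on some computed cases of the class; for further cases it may hold less often.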